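In the drawn structures the diene `Cl[C:9]1=[CH:3][CH:2]=[CH:6]C1` carries a chlorine on C9, one end of its four-carbon unit, and a plain hydrogen on C6, the other end; both ends are tied by a methylene group into a five-membered ring. The partner `O=C/[CH:1]=[CH:4]/Cl` bears the aldehyde group on C1 and a chlorine on C4. C9-C1 forms and C6-C4 forms, while C3-C2 rises to a double bond and C9-C3, C2-C6 and C1-C4 drop to single bonds. The product `O=C[C@@H]1[C@@H](Cl)[C@H]2C=C[C@]1(Cl)C2` is bicyclic. The path treated is the exo one, with six reacting atoms in the ring at the saddle point.

The forecaster reasoned that the aldehyde group should ease the addition. It reasoned that the chlorine on C4 would pull electron density away as well, but that it would also hamper the approach to C6. The chlorine on C9 was expected to work mildly against the reaction, and the exo arrangement was expected to cost something further. For the reaction energy, the forecaster argued that two new single bonds in place of two double bonds should release energy, and that the substituents gathered on the new ring would trim the release.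

A convention comes before any energy: what follows is electronic energy at ωB97M-V/def2-TZVP on geometries from B3LYP-D3(BJ)/def2-SVP in the gas phase wherever nothing else is named, with each barrier counted from the separated molecules. For this saddle point the calculation gives a 15.2 kcal/mol barrier in electronic energy above the separated molecules at ωB97M-V/def2-TZVP//B3LYP-D3(BJ)/def2-SVP in the gas phase. The blind forecast of 19.5 kcal/mol for the barrier in electronic energy above the separated molecules at ωB97M-V/def2-TZVP//B3LYP-D3(BJ)/def2-SVP in the gas phase was 4.3 kcal/mol too high. On the balance between the two sides, the blind forecast of -24.0 kcal/mol for the reaction energy in electronic energy between the separate, relaxed molecules of the two sides at ωB97M-V/def2-TZVP//B3LYP-D3(BJ)/def2-SVP in the gas phase was 7.0 kcal/mol too high.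

The same saddle point carries other values once the kind of energy is changed. With vibrational ground-state terms included one obtains a 17.0 kcal/mol barrier in electronic energy with zero-point energy above the separated molecules at ωB97M-V/def2-TZVP//B3LYP-D3(BJ)/def2-SVP in the gas phase, and the thermal step beyond that yields a 16.2 kcal/mol barrier in enthalpy above the separated molecules at ωB97M-V/def2-TZVP//B3LYP-D3(BJ)/def2-SVP in the gas phase. The free energy of activation is the difference in free energy between the saddle point and its reference state, at a stated temperature and standard state. Here it appears as a 30.5 kcal/mol barrier in free energy (harmonic, 1 atm) above the separated molecules at ωB97M-V/def2-TZVP//B3LYP-D3(BJ)/def2-SVP in the gas phase. The alternative handling of soft vibrations leads to a 30.9 kcal/mol barrier in free energy (low modes after Grimme, 1 atm) above the separated molecules at ωB97M-V/def2-TZVP//B3LYP-D3(BJ)/def2-SVP in the gas phase, and the other standard state to a 29.0 kcal/mol barrier in free energy (low modes after Grimme, 1 M) above the separated molecules at ωB97M-V/def2-TZVP//B3LYP-D3(BJ)/def2-SVP in the gas phase.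

There remains the level of theory, on unchanged geometries: the barrier in electronic energy above the separated molecules in the gas phase, always with the saddle point and the minima on both sides as optimised at B3LYP-D3(BJ)/def2-SVP, comes to 8.0 kcal/mol at B3LYP-D3(BJ)/def2-SVP, 19.2 kcal/mol at B3LYP/6-31G(d), 5.8 kcal/mol at PBE0-D3(BJ)/def2-SVP, 10.4 kcal/mol at PBE0-D3(BJ)/def2-TZVP and 15.2 kcal/mol at ωB97M-V/def2-TZVP. Against the geometry's own level, going from B3LYP-D3(BJ)/def2-SVP to B3LYP/6-31G(d)//B3LYP-D3(BJ)/def2-SVP, in electronic energy in the gas phase, raises the barrier, counted from the separated molecules, by 11.2 kcal/mol.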